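In the alkene `[CH2:5]=[CH:2]C(=O)C(C)(C)C`, C2 bears a hydrogen and a carbonyl group whose carbon carries a tert-butyl group, and C5 is an unsubstituted methylene end. In the nitrile sulfide `[CH:6]#[N+:7][S-:9]`, C6 bears one hydrogen and is triply bonded to N7, which has a formal positive charge, and N7 is attached to S9, which has a formal negative charge. The reaction as drawn is `[CH:6]#[N+:7][S-:9].CC(C)(C)C(=O)[CH:2]=[CH2:5]>>CC(C)(C)C(=O)[C@H:2]1[CH:6]=[N:7][S:9][CH2:5]1`. The step drawn here, read from left to right, is a 1,3-dipolar cycloaddition of a nitrile sulfide to an alkene. C6 and S9 are the two end atoms of the three-atom chain, and both bond to the alkene. C6-C2 forms at the carbon bearing the carbonyl group, and S9-C5 forms at the methylene end. C2-C5 drops to a single bond. C6-N7, triple as drawn in the nitrile sulfide, is a double bond in the product `CC(C)(C)C(=O)[C@H:2]1[CH:6]=[N:7][S:9][CH2:5]1`, and neither N7 nor S9 has a formal charge there. The product is a five-membered ring of C2, C6, N7, S9 and C5, in which C2 is a stereocentre as drawn. No structure was relaxed in a solvent model: each such model acts on the gas-phase geometries as they are; every barrier is taken from the separated molecules; barriers are told in electronic energy, at B3LYP-D3(BJ)/def2-SVP. This step's barrier stands at 2.0 kcal/mol in the gas phase and at 3.2 kcal/mol in a conductor-like polarizable continuum model of toluene, and the shift is +1.2 kcal/mol. With 570 steps of this class counted, the same change of medium shifts the barrier by +1.4 kcal/mol in the median, and by +0.9 kcal/mol to +2.3 kcal/mol in eight of ten; this step belongs to those counted and lies within that span. If a further step of this class is in question, add 1.4 kcal/mol to its barrier in the gas phase to estimate the one in the conductor-like model of toluene, in most cases within 0.9 kcal/mol, the span's greatest distance from the median; the margin speaks of the shift alone and leaves open whether the continuum model is right; the margin of this class is larger than half of its median shift (0.9 kcal/mol against 1.4 kcal/mol): in eight of ten counted steps the barrier shifts the same way, by +0.9 kcal/mol at one end and +2.3 kcal/mol at the other. Worked through for this step, 2.0 kcal/mol plus 1.4 kcal/mol equals 3.4 kcal/mol, while the conductor-like model of toluene gives 3.2 kcal/mol, and that leaves 0.2 kcal/mol, inside the margin; the barrier in the gas phase, left as it is, lies 1.2 kcal/mol from the value computed in the conductor-like model of toluene.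

How often such an estimate holds was counted on some computed cases of the class; for further cases it may hold less often.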